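What sits at the reacting atoms? In the imine `C[C:1](C)=[N:5]c1ccncc1`, C1 carries two methyl groups and a double bond to N5, and N5 carries a pyridine ring, attached through the ring carbon opposite the ring nitrogen. In methanol `[CH3:6][OH:7]`, C6 carries H6 and two further hydrogens, and O7 carries H7.

What change is drawn? The reaction as drawn is `[CH3:6][OH:7].C[C:1](C)=[N:5]c1ccncc1>>[CH2:6]=[O:7].C[CH:1](C)[NH:5]c1ccncc1`.

The step drawn here, read from left to right, is an uncatalysed transfer of two hydrogens from an alcohol to an imine.

Which hydrogen goes where? H6 passes from C6 to C1, and H7 passes from O7 to N5. H6-C1 and H7-N5 form, while H6-C6 and O7-H7 break. The two atoms that receive hydrogen, C1 and N5, are bonded to each other, and so are the two atoms that give it up, C6 and O7.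

What becomes of the bonds between those pairs? C6-O7 rises to a double bond, which gives formaldehyde `[CH2:6]=[O:7]`. C1-N5 drops to a single bond, which gives the amine `C[CH:1](C)[NH:5]c1ccncc1`.

The geometries are those optimised in the gas phase, and a solvent model enters by single-point energies on them; every barrier is taken from the separated molecules; all barriers rest on electronic energies from B3LYP-D3(BJ)/def2-SVP.

For this step a barrier of 19.8 kcal/mol in the gas phase stands beside one of 21.6 kcal/mol in a conductor-like polarizable continuum model of acetonitrile; that makes a shift of +1.8 kcal/mol.

With 167 steps of this class counted, the barrier shifts by a median of +1.3 kcal/mol, in eight of ten steps by +0.6 kcal/mol to +1.9 kcal/mol; this step is one of the counted; it lies within that span.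

When a further step of the class is taken up, to get the barrier in the conductor-like model of acetonitrile, add 1.3 kcal/mol to the one in the gas phase, plus or minus 0.7 kcal/mol, the farthest that the span runs from its median; what the margin covers is the shift's spread among the counted steps, not a model's error; with 0.7 kcal/mol of margin on 1.3 kcal/mol, eight cases of ten share the sign of the shift, while its size runs from +0.6 kcal/mol to +1.9 kcal/mol.

This step's barrier by the rule is 19.8 kcal/mol plus 1.3 kcal/mol, which is 21.1 kcal/mol, while the conductor-like model of acetonitrile gives 21.6 kcal/mol, a distance of 0.5 kcal/mol, inside the margin; had nothing been added, 1.8 kcal/mol would lie between the two. B3LYP-D3(BJ)/def2-SVP puts this step's gas-phase barrier too low: on the same geometries ωB97M-V/def2-TZVP gives 31.5 kcal/mol.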